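We have `CO[C:8]1=[CH:5][C@H:11]2[O:6][C:1](=O)[C@@H:2]1[C:10](OC)=[C:4]2C>>CO[c:8]1[cH:5][cH:11][c:4](C)[c:10](OC)[cH:2]1.O=[C:1]=[O:6]` on the board, and we begin with what sits on and next to the reacting atoms. C2 and C11 are the two bridgeheads. C2 carries the carbonyl carbon C1 and is bonded to C8 and C10, and each of those two ring carbons bears a methoxy group. C11 carries the ring oxygen O6 and is bonded to C5, which bears a hydrogen, and to C4, which bears a methyl group. C8-C5 and C10-C4 are the two double bonds as drawn. C2-C1 and C11-O6 are the two bonds that break, and no bond forms on this page. The bridge of C1 and O6 leaves as `O=C=O`, and `COc1ccc(C)c(OC)c1` remains.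

The step drawn here, read from left to right, is a retro-Diels-Alder loss of carbon dioxide from the bicyclic adduct of a 2-pyrone and an alkyne.

How high should this climb be? The forecaster pictured one transition state for the whole loss of the bridge. It reasoned that the methoxy and methyl groups on the forming benzene ring should ease the barrier relative to the bare parent. The forecaster expected a barrier to remain all the same, because two sigma bonds would have to break before the new ring gave its full stabilization. For the overall energy, the forecaster expected a downhill step, because a bridged skeleton would give way to a benzene ring and very stable carbon dioxide.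

We need a common footing for every number that comes next. Barriers are counted from the reactant at its lowest located minimum; unless something else is named they are given in electronic energy, in the gas phase, at ωB97M-V/def2-TZVP//B3LYP-D3(BJ)/def2-SVP. The calculation finds a barrier in electronic energy above the reactant at its lowest located minimum at ωB97M-V/def2-TZVP//B3LYP-D3(BJ)/def2-SVP in the gas phase that comes to 13.9 kcal/mol. The blind forecast of 27.0 kcal/mol for the barrier in electronic energy above the reactant at its lowest located minimum at ωB97M-V/def2-TZVP//B3LYP-D3(BJ)/def2-SVP in the gas phase came out 13.1 kcal/mol too high.

From where do we count? A second starting point is the minimum at the reactant end of the path. From that minimum we have a barrier in electronic energy above the minimum at the reactant end of the path at ωB97M-V/def2-TZVP//B3LYP-D3(BJ)/def2-SVP in the gas phase that comes to 13.8 kcal/mol.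

Next we hold the structures still and change the method. Keeping the structures of the saddle point and of the minima on both sides as B3LYP-D3(BJ)/def2-SVP gave them, the barrier in electronic energy above the reactant at its lowest located minimum in the gas phase is 9.8 kcal/mol at B3LYP-D3(BJ)/def2-SVP, 9.6 kcal/mol at B3LYP/6-31G(d), 9.0 kcal/mol at B3LYP-D3(BJ)/6-31G(d), 12.6 kcal/mol at ωB97X-D/6-311+G(d,p) and 13.9 kcal/mol at ωB97M-V/def2-TZVP. We measure each shift against the level of the geometries. In electronic energy in the gas phase, the change from B3LYP-D3(BJ)/def2-SVP to B3LYP/6-31G(d)//B3LYP-D3(BJ)/def2-SVP moves the barrier, counted from the reactant at its lowest located minimum, by 0.2 kcal/mol, which counts as about the same. On the same basis set, in electronic energy in the gas phase, the change from B3LYP-D3(BJ)/def2-SVP to B3LYP-D3(BJ)/6-31G(d)//B3LYP-D3(BJ)/def2-SVP moves the barrier, counted from the reactant at its lowest located minimum, by 0.8 kcal/mol, which counts as about the same. Our third comparison brings in a different functional, and in electronic energy in the gas phase, the change from B3LYP-D3(BJ)/def2-SVP to ωB97X-D/6-311+G(d,p)//B3LYP-D3(BJ)/def2-SVP raises the barrier, counted from the reactant at its lowest located minimum, by 2.8 kcal/mol.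

Now we follow the step to its end, with the benzene ring and carbon dioxide in hand. The path has a -47.5 kcal/mol reaction energy in electronic energy between the minima at the two ends of the path at ωB97M-V/def2-TZVP//B3LYP-D3(BJ)/def2-SVP in the gas phase. The step shows a -52.4 kcal/mol reaction energy in electronic energy between the minima at the two ends of the path at B3LYP-D3(BJ)/def2-SVP in the gas phase. We note a -43.3 kcal/mol reaction energy in electronic energy between the separate, relaxed molecules of the two sides at ωB97M-V/def2-TZVP//B3LYP-D3(BJ)/def2-SVP in the gas phase. The blind forecast of -48.0 kcal/mol for the reaction energy in electronic energy between the separate, relaxed molecules of the two sides at ωB97M-V/def2-TZVP//B3LYP-D3(BJ)/def2-SVP in the gas phase came out 4.7 kcal/mol too low.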